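The groups on the reacting atoms can be read straight off the drawing: `CC[C:5](C)=[N+:4]=[N-:6].CO[C:8]#[C:9]C>>CC[C@@:5]1(C)[N:4]=[N:6][C:9](C)=[C:8]1OC`. Two molecules stand on the left. In the diazo compound, C5 carries an ethyl group and a methyl group and has no hydrogen on it. A chain of three atoms runs from C5 through N4 to N6, with a formal plus charge on the middle nitrogen N4 and a formal minus charge on the end nitrogen N6. In the alkyne, the two carbons of the triple bond carry different groups: C8 bears a methoxy group, joined through its oxygen, and C9 bears a methyl group. Neither of these two carbons has a hydrogen on it.

As drawn, from left to right, this step is a 1,3-dipolar cycloaddition of a diazo compound to an alkyne.

Now read the labels across the arrow. Two bonds form. The new bond C5-C8 joins the carbon with the ethyl and methyl groups to the carbon with the methoxy group. The new bond N6-C9 joins the end nitrogen, which carries no group, to the carbon with the methyl group. C5-N4 drops to a single bond. C8-C9 goes from a triple bond to a double bond. N4-N6 is drawn as a double bond on both sides of the arrow. Every atom of both molecules stays in the product, and no bond is drawn as breaking. The formal charges are gone on the right.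

The product has one ring, which runs from C5 to N4, on to N6, then to C9 and C8, and back to C5. The two nitrogens stand side by side in it, joined by their double bond, and the carbon-carbon double bond lies across from them, with the methoxy group on C8 and the methyl group on C9. C5 now has four different neighbours: the ethyl group, the methyl group, N4 and C8. The product is drawn with one defined arrangement at that carbon. The methoxy group thus ends up on the ring carbon next to C5, and the methyl group on the ring carbon next to N6.

Counted from the complex of the two partners, the energies are electronic, at B3LYP-D3(BJ)/def2-SVP in the gas phase; how far a bond has come is measured by the share made of its change in Wiberg bond order from end to end of the path. This step's barrier is 14.3 kcal/mol and its reaction energy -57.9 kcal/mol. The saddle point has C5-C8 at 2.24 Å (bond order 0.26) and N6-C9 at 2.45 Å (bond order 0.20).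

22%: so far, on the mean, the two forming bonds have come at the saddle point; over 233 steps of the class, computed alike, the median is 27%, and the middle eight tenths run from 23% to 30%: this step lies at the lower edge of that span, within a point of its end. Cut in two at their median reaction energy, -44.0 kcal/mol, these steps part so: the more downhill half has its saddle points at a median of 25%, the other half at 28%: in this class the bonds have come less far at the saddle points of the more downhill steps; this step is of the more downhill half. Its class beside two others computed alike, in the order of their median reaction energies; each gives that median and the median of how far the bonds have come at the saddle points: this step's class, 233 steps: -44.0 kcal/mol, 27%; a 1,3-dipolar cycloaddition of an azide to an alkene, 434 steps: -21.0 kcal/mol, 35%; a Cope rearrangement, 509 steps: -2.0 kcal/mol, 49%. In this step's class the bonds have come within 4 points of the class's median in eight of ten or more of the steps: so much to allow for on a next step of the class; less far the more downhill that next step is.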